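`[CH:3]#[N+:2][NH-:7].Fc1cc(F)cc(C[C:9]#[CH:1])c1`

Note to self, bonds to make: C3-C1 and N7-C9, in `[CH:3]#[N+:2][NH-:7].Fc1cc(F)cc(C[C:9]#[CH:1])c1>>Fc1cc(F)cc(C[c:9]2[nH:7][n:2][cH:3][cH:1]2)c1`. The step drawn here, read from left to right, is a 1,3-dipolar cycloaddition of a nitrile imine to an alkyne.

Go through the left side atom by atom. The chain of C3, N2 and N7 is `[CH:3]#[N+:2][NH-:7]`: C3 carries one hydrogen and a triple bond to N2, N2 carries the positive formal charge, and N7 carries the negative formal charge and one hydrogen. The other partner is `Fc1cc(F)cc(C[C:9]#[CH:1])c1`: C1 is the terminal alkyne carbon with its hydrogen, and C9 is the inner alkyne carbon, joined to a methylene group that leads on to a benzene ring with two fluorines.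

Now the right side, `Fc1cc(F)cc(C[c:9]2[nH:7][n:2][cH:3][cH:1]2)c1`. C3 is joined to C1, C1 to C9, C9 to N7, N7 to N2 and N2 to C3, so a closed ring results. C3, C1 and N7 each keep their hydrogen, and the methylene group stays on C9. Counted from the drawing, the new ring has five atoms. C3-N2 and C1-C9 are triple on the left and ring bonds on the right; N2-N7 is single on the left and a ring bond on the right. No bond drawn on the left is lost altogether.

The structures leave the energy open: where the transition state lies, how high it stands, and what the step as a whole comes to. Conventions for these notes: the level is B3LYP-D3(BJ)/def2-SVP in the gas phase, the energies are given in electronic energy and a barrier is counted from the complex of the two partners, unless something else is named. For the bonds, the bond orders are of Wiberg's kind, in the IAO basis.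

Look at C3 and C1, and at N7 and C9: once 2% of the stretch of the path in which the bonds change lies behind, the electronic energy at B3LYP-D3(BJ)/def2-SVP in the gas phase has come to 7.0 kcal/mol above the complex of the two partners; C3-C1 measures 2.57 Å (bond order 0.08), N7-C9 measures 2.63 Å (0.07).

Where does the transition state lie? 20% of the stretch of the path in which the bonds change lies before the transition state. And how far have the bond changes come there? Judged by how far the bond changes have come at the transition state, 16% on average (under 40% early, over 60% late), the transition state is early; the per cent of the stretch says where it lies on the way, which is another measure.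

How high is the barrier? Along the path the calculation arrives at a barrier of 10.3 kcal/mol in electronic energy above the complex of the two partners at B3LYP-D3(BJ)/def2-SVP in the gas phase. Beside it stands a barrier of 12.0 kcal/mol in electronic energy above the complex of the two partners at ωB97M-V/def2-TZVP//B3LYP-D3(BJ)/def2-SVP in the gas phase. The path runs in one stage.

C3 and C1 share one of the new bonds, N7 and C9 the other. Back to those four atoms once more: once 75% of the stretch of the path in which the bonds change lies behind, the electronic energy at B3LYP-D3(BJ)/def2-SVP in the gas phase has come to 53.8 kcal/mol below the complex of the two partners; C3-C1 measures 1.56 Å (bond order 1.08), N7-C9 measures 1.84 Å (0.87).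

Still to note: the point at 75% of that stretch is not the path's end: its energy stands 51.1 kcal/mol above the minimum at the product end of the path. For the whole step, the calculation has a reaction energy that comes to -104.9 kcal/mol in electronic energy between the minima at the two ends of the path at B3LYP-D3(BJ)/def2-SVP in the gas phase.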